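The methoxycarbonyl member: `COC(=O)[N-:3]/[N+:5](C)=[N:1]/C.COC(=O)[CH:2]=[CH2:6]>>COC(=O)[N:3]1[N:5](C)[N:1](C)[CH2:6][C@@H:2]1C(=O)OC`. The acetoxy member: `COC(=O)[N-:3]/[N+:5](C)=[N:1]/C.CC(=O)O[CH:2]=[CH2:6]>>COC(=O)[N:3]1[N:5](C)[N:1](C)[CH2:6][C@@H:2]1OC(C)=O`.

The two reactions drawn here belong to one class: read from left to right, each is a 1,3-dipolar cycloaddition of an azimine to an alkene.

The single change sits on C2 of the alkene: the methoxycarbonyl member carries a methoxycarbonyl group there, joined through its carbonyl carbon, and the acetoxy member carries an acetoxy group, joined through its ester oxygen. The alkene of the methoxycarbonyl member is methyl acrylate, and that of the acetoxy member is vinyl acetate; in both, C2 bears one hydrogen and C6 is the terminal methylene carbon. The azimine `C/[N:1]=[N+:5](\C)[N-:3]C(=O)OC` is identical in the two members. It is an open chain of three nitrogen atoms. N1 carries a methyl group and is doubly bonded to the central N5, which carries a second methyl group and a formal positive charge; N3 carries a formal negative charge and a methoxycarbonyl group of its own. In both reactions two bonds form, N1-C6 and N3-C2, and no bond breaks. N1-N5 drops to a single bond, as does C6-C2, and the formal charges on N5 and N3 disappear. The varied group therefore stands directly on an atom that takes a new bond. Each product is a neutral, saturated five-membered ring of three nitrogen atoms and two carbon atoms, a triazolidine. Read around the ring, its atoms are N3, N5, N1, C6 and C2.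

No structure is optimised anew in the solvent model: the geometries are the gas-phase ones; all barriers here are electronic energies from one level, B3LYP-D3(BJ)/def2-SVP; either member's barrier starts from the separated molecules; gaps of 1.0 kcal/mol or less are left uncalled. Each member's transition state is the exo one; the endo paths are not compared here. For the methoxycarbonyl member the barrier in the gas phase is 3.1 kcal/mol, for the acetoxy member it is 3.9 kcal/mol; with 0.8 kcal/mol between the two, the barriers are too close to call. In a conductor-like polarizable continuum model of acetonitrile the calculation gives 6.0 kcal/mol for the methoxycarbonyl member and 8.5 kcal/mol for the acetoxy member; the methoxycarbonyl member's is the lower by 2.5 kcal/mol. From the gas phase to the conductor-like model of acetonitrile the methoxycarbonyl member's barrier moves by +2.9 kcal/mol and the acetoxy member's by +4.6 kcal/mol; with its sign, as the acetoxy member's barrier less the methoxycarbonyl member's, the gap reads +0.8 kcal/mol and then +2.5 kcal/mol: a move of 1.7 kcal/mol. Across 133 counted pairs of 124 reactions in this class, the same change of medium moves a barrier by 4.8 kcal/mol in the median and a pair's gap by 1.0 kcal/mol, sizes without sign; eight of ten gaps move by 1.9 kcal/mol or less; taken over the 78 pairs whose gap is called in the gas phase: the same order in the conductor-like model of acetonitrile in 51, the other order in 3, too close to call in 24; the class's count takes in this pair too. For a further pair of this class, carry the gap over from the gas phase to the conductor-like model of acetonitrile unchanged and allow 1.9 kcal/mol, which covers eight cases of ten; against a gap's 1.0 kcal/mol, a barrier's own median move is 4.8 kcal/mol: twice as much or more; the 1.9 kcal/mol comes from the spread of the gaps' moves and says nothing of the error of the continuum model. Here the gap moves by 1.7 kcal/mol, which is within the allowance of 1.9 kcal/mol; and an order that cannot be called in the gas phase is called in the conductor-like model of acetonitrile: the lower barrier is the methoxycarbonyl member's.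

How often such an estimate holds was counted on some computed cases of the class; for further cases it may hold less often.

With the geometries unchanged, a better level, ωB97M-V/def2-TZVP, gives gas-phase barriers of 10.7 kcal/mol for the methoxycarbonyl member and 11.3 kcal/mol for the acetoxy member.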